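In `C[C:3]#[CH:8].C1CC([S:1][OH:9])C1>>C/[CH:3]=[CH:8]/[S@@:1](C1CCC1)=[O:9]`, C3-H9 and C8-S1 form and O9-H9 breaks. One reactant is propyne, a terminal alkyne: C3 and C8 are joined by the triple bond, a methyl group sits on C3, and C8 carries one hydrogen. The other reactant is a sulfenic acid, in which S1 is bonded to a carbon of a four-membered cyclobutane ring and to O9, and O9 carries H9. The product is a sulfoxide. C3 now bears the former H9 beside its methyl group, C8 bears S1 beside its own hydrogen, and the two carbons are joined by a double bond. On S1 stand the cyclobutane ring and O9, the sulfur-oxygen link being drawn as a double bond, and S1 is a stereogenic centre. Across the new carbon-carbon double bond, the methyl group and S1 lie trans.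

This reaction's class has a card (a summary in numbers, counted over reactions of one class), which rests on 43 reactions of our own computing; each is, as drawn, a syn addition of a sulfenic acid to an alkyne over five centres, giving the vinyl sulfoxide; they all pair a terminal alkyne with methanesulfenic acid or another sulfenic acid; where a reaction has more than one path, the card counts the one that forms the new stereogenic double bond in the (E) form. The card's reactions differ from one another in the group on the triple bond and the group on the sulfur of a sulfenic acid; in all else that is drawn they are alike. A barrier counts from the separated molecules; all energies are electronic, at ωB97M-V/def2-TZVP//B3LYP-D3(BJ)/def2-SVP in the gas phase. The barriers on the card centre on a median of 14.5 kcal/mol and, for eight of ten, stay between 9.9 kcal/mol and 17.8 kcal/mol. The card checks itself: one member is left out and estimated by the median of the rest, and so each in turn; the mean miss is 2.6 kcal/mol, and for 42% of the members the estimate comes within two kcal/mol. The card's estimate for this reaction, made without it, comes to 14.5 kcal/mol. Calculated, this reaction's barrier is 17.0 kcal/mol. Among the card's barriers this one lies inside the span that holds eight of ten. Estimate and calculation lie 2.5 kcal/mol apart, the estimate too low; on the mean the card errs by 2.6 kcal/mol, so this miss is about as large. At the saddle point, for C3-H9 the card's middle eight tenths run from 1.41 Å to 1.57 Å, the card's estimate is 1.49 Å, the calculated length 1.47 Å; for C8-S1 the card's middle eight tenths run from 2.28 Å to 2.38 Å, the card's estimate is 2.33 Å, the calculated length 2.35 Å; for O9-H9 the card's middle eight tenths run from 1.09 Å to 1.19 Å, the card's estimate is 1.14 Å, the calculated length 1.15 Å.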